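The forecaster's first thought on seeing the two structures was of an open chain that would close into a ring. The step as drawn is `CC[C:4](/[CH:8]=[N:3]/C(C)C)=[N+:6]=[N-:5]>>CC[c:4]1[cH:8][n:3](C(C)C)[n:5][n:6]1`. The step drawn here, read from left to right, is a ring closure of an alpha-diazoimine to a 1,2,3-triazole.

The left-hand structure can be read along its chain. C4 carries an ethyl group and the diazo unit, with N6 bonded to C4 and N5 at the far end of that unit. The drawing puts a formal positive charge on N6 and a formal negative charge on N5. C4 is also bonded to C8, a carbon with one hydrogen, and C8 is double-bonded to N3, which bears the isopropyl group. On the left N3 and N5 have no bond between them, and on the right they are joined. That N3-N5 link is the one new bond in the drawing, and no bond is drawn as breaking. The right-hand structure is a five-membered ring of three nitrogens and two carbons, and the ethyl and isopropyl groups are still in place on it.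

The forecaster reasoned that the lone pair on N3 would reach across to N5 once the chain took up a compact shape. The forecaster judged N3 to be a weak nucleophile. The forecaster reasoned that the gain in stability on forming the ring would drive the closure. The forecaster expected the ethyl and isopropyl groups to alter matters only slightly. The forecaster argued that a product this much more stable than the reactant should give a transition state resembling the reactant. N3-N5 should still be long at that point, and the chain should be only slightly bent. Delocalisation over the ring should have developed only slightly by then. The forecaster concluded with a figure for the barrier and a distance for N3-N5 at the transition state, and it expected that transition state to be early.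

The calculation locates a saddle point with a single imaginary frequency of 180i cm-1, and along the path the bonds change in one stage. The distance to examine there is that of the forming bond. The optimised structure has an N3-N5 distance of 2.29 Å at the transition state. The forecast of 2.05 Å for N3-N5 is 0.24 Å shorter than the calculated value. At the other end of the path the closed ring has an N3-N5 distance of 1.34 Å at the product end of the path.

The electrons come next, and for them, by bond order is meant the Wiberg bond order in the IAO basis, by charge the IAO charge, at B3LYP-D3(BJ)/def2-SVP. What happens to the charge on the two nitrogens that become bonded? For N3, the calculation sets a charge of -0.32 e on N3 at the reactant end of the path beside a charge of -0.28 e on N3 at the transition state. N5 has a charge of -0.10 e on N5 at the reactant end of the path beside a charge of -0.06 e on N5 at the transition state.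

How far have the bonds come at the saddle point? The structure there has N3-N5 with a bond order of 0.31, C8-C4 with a bond order of 1.18 and N3-C8 with a bond order of 1.73. Within the diazo unit the calculation has N6-N5 with a bond order of 2.20. N3-N5 has covered 20% of the way to its product bond order. The blind forecast that the transition state would be early holds: the saddle point is early.

The remaining questions concern energy, and for these, unless the sentence names something else, read every energy as electronic energy at B3LYP-D3(BJ)/def2-TZVP on geometries from B3LYP-D3(BJ)/def2-SVP in the gas phase and every barrier as measured from the reactant at its lowest located minimum. The balance of the whole step comes out as a -20.0 kcal/mol reaction energy at B3LYP-D3(BJ)/def2-TZVP//B3LYP-D3(BJ)/def2-SVP in the gas phase, in electronic energy, between the reactant and the product, each at its lowest located minimum. The height of the saddle point comes next, starting with the medium. On that question, at B3LYP-D3(BJ)/def2-SVP, in electronic energy, the SMD (solvation model based on density) continuum model of acetonitrile in place of the gas phase moves the barrier, counted from the reactant at its lowest located minimum, by 0.6 kcal/mol: the two values count as about the same. Likewise, at B3LYP-D3(BJ)/def2-SVP, in electronic energy, the SMD (solvation model based on density) continuum model of toluene in place of the gas phase moves the barrier, counted from the reactant at its lowest located minimum, by 0.6 kcal/mol: the two values count as about the same. Turning to the choice of functional and basis set, one set of structures, the saddle point and the minima on both sides as optimised at B3LYP-D3(BJ)/def2-SVP, gives a barrier in electronic energy above the reactant at its lowest located minimum in the gas phase of 9.9 kcal/mol at B3LYP-D3(BJ)/def2-SVP, 12.5 kcal/mol at M06-2X/6-31G(d), 10.6 kcal/mol at ωB97X-D/6-311+G(d,p), 11.4 kcal/mol at ωB97X-D/def2-TZVP and 10.6 kcal/mol at B3LYP-D3(BJ)/def2-TZVP. The blind forecast of 11.0 kcal/mol for the barrier in electronic energy above the reactant at its lowest located minimum at B3LYP-D3(BJ)/def2-TZVP//B3LYP-D3(BJ)/def2-SVP in the gas phase lies 0.4 kcal/mol over the calculated value and counts as a hit. This step's reaction energy is better taken from ωB97M-V/def2-TZVP, which on the same geometries gives -27.8 kcal/mol.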